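Question: how high is the barrier of the step that joins `CO[C:8](C)=[C:1]=O` and `[O:5]=[CH:4]C(F)(F)F` into `CO[C@@]1(C)C(=O)O[C@@H]1C(F)(F)F`, and what does that number depend on?

In the first molecule, C8 carries a methoxy group and a methyl group and is doubly bonded to C1, which also carries a doubly bonded oxygen. In the second molecule, C4 carries a trifluoromethyl group and a hydrogen and is doubly bonded to O5. The product holds a four-membered ring. Two bonds form, C8-C4 and C1-O5, while C8-C1 drops to a single bond and C4-O5 drops to a single bond.

How high is the saddle point between these structures, and how does its height change with the kind of energy and the starting point? For the count, unless something else is named, an energy here is an electronic energy at ωB97M-V/def2-TZVP on geometries from B3LYP-D3(BJ)/def2-SVP in the gas phase, and a barrier is counted from the separated molecules. The calculation gives the step a barrier of 13.0 kcal/mol in electronic energy above the separated molecules at ωB97M-V/def2-TZVP//B3LYP-D3(BJ)/def2-SVP in the gas phase.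

What happens as the kind of energy changes? With zero-point energy included, the step has a barrier of 14.5 kcal/mol in electronic energy with zero-point energy above the separated molecules at ωB97M-V/def2-TZVP//B3LYP-D3(BJ)/def2-SVP in the gas phase. Enthalpy comes next, with a barrier of 13.6 kcal/mol in enthalpy above the separated molecules at ωB97M-V/def2-TZVP//B3LYP-D3(BJ)/def2-SVP in the gas phase. Free energy brings a barrier of 28.4 kcal/mol in free energy (harmonic, 1 atm) above the separated molecules at ωB97M-V/def2-TZVP//B3LYP-D3(BJ)/def2-SVP in the gas phase.

The treatment of low modes after Grimme places the entropy of each vibration between that of a harmonic oscillator and that of a free rotor, closer to the rotor the softer the vibration, while zero-point energy and enthalpy stay harmonic. This treatment yields a barrier of 28.7 kcal/mol in free energy (low modes after Grimme, 1 atm) above the separated molecules at ωB97M-V/def2-TZVP//B3LYP-D3(BJ)/def2-SVP in the gas phase. A change of standard state gives a barrier of 26.5 kcal/mol in free energy (harmonic, 1 M) above the separated molecules at ωB97M-V/def2-TZVP//B3LYP-D3(BJ)/def2-SVP in the gas phase and a barrier of 26.8 kcal/mol in free energy (low modes after Grimme, 1 M) above the separated molecules at ωB97M-V/def2-TZVP//B3LYP-D3(BJ)/def2-SVP in the gas phase.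

From where is the barrier counted? A second zero brings a barrier of 18.1 kcal/mol in electronic energy above the complex of the two partners at ωB97M-V/def2-TZVP//B3LYP-D3(BJ)/def2-SVP in the gas phase. Free energy from the same zero comes to a barrier of 21.2 kcal/mol in free energy (harmonic, 1 atm) above the complex of the two partners at ωB97M-V/def2-TZVP//B3LYP-D3(BJ)/def2-SVP in the gas phase, and the low-mode treatment yields a barrier of 20.4 kcal/mol in free energy (low modes after Grimme, 1 atm) above the complex of the two partners at ωB97M-V/def2-TZVP//B3LYP-D3(BJ)/def2-SVP in the gas phase.

How far apart do the two zeros lie at the level of the geometries? Counted from the complex of the two partners the barrier in electronic energy at B3LYP-D3(BJ)/def2-SVP in the gas phase is 8.5 kcal/mol higher than counted from the separated molecules. Keep basis-set superposition in mind: with a double-zeta basis, partners that sit close use each other's basis functions, so the complex and the saddle point both come out a few kcal/mol too low relative to the separated molecules.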